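Which bonds have to be made and broken in `C/[CH:9]=[CH:7]/CO.C[C:8](=[O:1])[O:5][OH:10]>>C[C@@H:9]1[C@@H:7](CO)[O:10]1.C[C:8]([OH:1])=[O:5]`?

The step drawn here, read from left to right, is an epoxidation of an alkene by a peracid (the Prilezhaev reaction).

C9-O10, C7-O10 and H10-O1 are new on the product side, while O10-H10 and O10-O5 are gone. C9-C7 drops to a single bond, O5-C8 rises to a double bond, and C8-O1 drops to a single bond.

What are the two molecules on the left? One is crotyl alcohol, an alkene drawn trans, with its double bond between C9 and C7. The other is peracetic acid, in which C8 carries a methyl group, a double bond to O1 and a single bond to O5; O5 is joined to O10, and O10 bears H10.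

What are the two molecules on the right? One is an epoxide, a three-membered ring of two carbons and one oxygen. Its ring oxygen is O10, which passes from O5 to the two alkene carbons. The other is acetic acid, with O1 as its hydroxyl oxygen and O5 as its carbonyl oxygen. H10 passes from O10 to O1.

What sits at the reacting carbons? C9 carries a methyl group and one hydrogen, and C7 carries a hydroxymethyl group and one hydrogen. Both are drawn as stereocentres in the epoxide.

The comparison is of electronic energies in the gas phase; one set of geometries, optimised at B3LYP-D3(BJ)/def2-SVP, serves both levels; each reaction energy is taken between the separate, relaxed molecules of the two sides.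

This step's reaction energy reads -57.1 kcal/mol at M06-2X/def2-TZVP and -54.0 kcal/mol at ωB97M-V/def2-TZVP; that is a shift of +3.1 kcal/mol.

For this class (503 counted steps), the shift has its median at +3.1 kcal/mol; +2.5 kcal/mol to +3.8 kcal/mol holds eight of ten; among those counted, this step lies inside that span.

Given a further step of the class, its reaction energy at M06-2X/def2-TZVP plus 3.1 kcal/mol stands for the one at ωB97M-V/def2-TZVP; 0.7 kcal/mol is the margin (how far that span reaches from its median); it is the shift's spread that the margin measures: how near either level comes to the true value is another matter.

On this step -57.1 kcal/mol plus 3.1 kcal/mol gives -54.0 kcal/mol, which is the value computed at ωB97M-V/def2-TZVP to the tenth.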